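The ring of atoms in which the bonds change holds five reacting atoms at the saddle point, and the reaction that builds it is drawn as `CC(=O)[C:5]#[N+:7][O-:9].CCS(=O)(=O)[C:2]#[N:8]>>CCS(=O)(=O)[c:2]1[o:9][n:7][c:5](C(C)=O)[n:8]1`.

The step drawn here, read from left to right, is a 1,3-dipolar cycloaddition of a nitrile oxide to a nitrile.

Which atoms of the first molecule take part? They form a chain of three: C5, N7 and O9. C5 is joined to N7 by a triple bond, and N7 to O9 by a single bond. N7 carries a formal positive charge and O9 a formal negative charge, and the molecule as a whole is neutral. O9 ends the chain and bears nothing further. C5 bears the one substituent of the chain, an acetyl group, attached through its carbonyl carbon.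

Which atoms of the second molecule take part? There are two, C2 and N8, joined by a triple bond. N8 is terminal and bears no substituent. C2 bears an ethylsulfonyl group, attached through sulfur, which also carries two doubly bonded oxygen atoms and an ethyl group. Neither reacting atom has a formal charge.

Which new bonds join the two molecules? Two bonds form, C5-N8 and O9-C2. Each links one end of the three-atom chain to one atom of the other molecule's triple bond: C5 takes N8, and O9 takes C2.

What of the bonds already present? C5-N7 drops from a triple to a double bond, and N8-C2 drops from a triple to a double bond. N7-O9 is drawn as a single bond on both sides of the arrow. No bond is drawn as breaking, and every atom of both molecules is found in the product.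

What is new in the product? A single ring now closes through C2, O9, N7, C5 and N8, and the two formal charges are gone. The ring bears the acetyl group on C5 and the ethylsulfonyl group on C2, while N7, N8 and O9 bear no substituent.

In this class two molecules meet at the saddle point; level, geometries and harmonic frequencies: B3LYP-D3(BJ)/def2-SVP; ideal gases, 298.15 K, 1 atm each; barriers count from the separated molecules.

The Gibbs free energy of activation is the electronic barrier plus the changes in zero-point energy and thermal enthalpy, plus the entropy term, which is minus the temperature times the change in entropy.

This reaction's barrier: 4.5 kcal/mol in electronic energy, 18.3 kcal/mol in free energy; the correction is +13.8 kcal/mol.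

The entropy term alone comes to +13.5 kcal/mol: at the saddle point two molecules move as one unit, and free motion has turned into vibration.

Over 56 counted reactions of the class: a median of +12.7 kcal/mol, +11.7 kcal/mol to +13.6 kcal/mol for four in five; here it lies over that range.

Among these reactions a correction of +12.7 kcal/mol brought the electronic barrier to the one in free energy, within a margin of 1.0 kcal/mol, in at least four cases in five.

4.5 kcal/mol plus 12.7 kcal/mol makes 17.2 kcal/mol; computed: 18.3 kcal/mol; the gap, 1.1 kcal/mol, lies outside the margin.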